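How much does this one step cost? `c1c2c(ccc1)N[C@H](c1c(ccs1)C)[CH2:1][C@H:9](C2)[O:8][C:6](=[O:7])C>>C[C:6](=[O:8])[OH:7].[CH:1]1[C@H](Nc2ccccc2C[CH:9]=1)c1sccc1C`

Read left to right, the step is a loss of acetic acid from an acetate.

The drawing has to be read before any number enters. The reactant holds a seven-membered ring that contains a nitrogen and shares an edge with a benzene ring, and a methyl-bearing thiophene ring is bonded to the ring carbon next to that nitrogen. The acetate is bonded through O8 to C9. Its carbonyl oxygen is O7, on C6. C1 is the ring neighbour of C9, and it bears H1. Two bonds break, O8-C9 and C1-H1, and one forms, O7-H1. In the products C6-O7 drops to a single bond, C6-O8 becomes double, and C9-C1 becomes a double bond.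

The drawing says nothing about the structure at the top of the barrier. Does H1 sit nearer to C1 or to O7 there? How far is O8 from C9? Each distance needs a reference. The calculation supplies an O8-C9 distance of 1.45 Å at the path's start and a C1-H1 distance of 1.09 Å at the start of the path. For the bond that forms, the reference is an O7-H1 distance of 0.98 Å at the path's product end. What, then, does the top look like? The optimised structure has 1.32 Å for O7-H1 and 2.03 Å for O8-C9 and 1.31 Å for C1-H1 at the saddle point.

Distances alone leave the character of each bond open. For that, Wiberg bond orders come from GFN2-xTB. What do the three bonds to H1 and O8 carry? The saddle point has C1-H1 with a bond order of 0.47 at the transition state, O7-H1 with a bond order of 0.34 and O8-C9 with a bond order of 0.29. And what of C6-O7, C6-O8 and C9-C1, each drawn with a change of order? The same structure has C6-O7 with a bond order of 1.42, C6-O8 with a bond order of 1.49 and C9-C1 with a bond order of 1.35.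

Only now does the opening question come up. As for the energies, the zero is the minimum at the start of the path, with gas-phase free energy (298 K and 1 atm, Grimme's treatment of low modes). Both energies and geometries come from OrbMol v2, which is a neural network potential. The potential was trained to match ωB97M-V in def2-TZVPD. A small network trained on similar steps at the potential's target DFT level corrected each electronic energy. The calculation gives this step a 39.0 kcal/mol barrier. One question remains: where do the products lie? Computed for the whole step, the answer is an energy change of 8.8 kcal/mol, between the minima at either end, the products lying together as one complex. A single initial conformer stands behind the barrier. The correction enters the electronic energy only, and the thermal terms are the potential's own.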